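Question: for the step `C/[N:6]=[N+:9](/C)[O-:5].C[C:1]#[CH:4]>>C[N:6]1[N:9](C)[O:5][C:1](C)=[CH:4]1`, how high is the barrier of this one saddle point at each of three levels of theory, and how far apart do those levels put it?

Two new bonds have to be made: N6-C4 and O5-C1. N6-N9 drops to a single bond, and C4-C1 goes from the triple bond of `[CH:4]#[C:1]C` to the double bond of `C[C:1]1=[CH:4][N:6](C)[N:9](C)[O:5]1`. In `C/[N:6]=[N+:9](/C)[O-:5]`, N9 carries a formal positive charge and O5 a formal negative one; in the product both are neutral. The product is a five-membered ring of N6, N9, O5, C1 and C4, with methyl groups on N6, N9 and C1 and a hydrogen on C4. At the saddle point, the reacting atoms form a ring of five atoms.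

The saddle point and the minima on both sides were optimised at B3LYP-D3(BJ)/def2-SVP in gas phase. The other two levels are single points on those geometries. What barrier does each level give? What reaction energy? And how large is each shift against the geometry's own level?

Energies are given in electronic energy at B3LYP-D3(BJ)/def2-SVP in the gas phase, unless something else is named, and a barrier is counted from the separated molecules. The calculation arrives at a barrier in electronic energy above the separated molecules at B3LYP-D3(BJ)/def2-SVP in the gas phase that comes to 22.9 kcal/mol. The next single point yields a barrier in electronic energy above the separated molecules at PBE0-D3(BJ)/def2-SVP//B3LYP-D3(BJ)/def2-SVP in the gas phase that comes to 22.0 kcal/mol. On those same geometries, the remaining level returns a barrier in electronic energy above the separated molecules at ωB97X-D/def2-TZVP//B3LYP-D3(BJ)/def2-SVP in the gas phase that comes to 30.9 kcal/mol.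

Now the two ends of the step, the starting molecules and the ring product. Here the computed result is a reaction energy in electronic energy between the separate, relaxed molecules of the two sides at B3LYP-D3(BJ)/def2-SVP in the gas phase that comes to -32.5 kcal/mol. The next single point yields a reaction energy in electronic energy between the separate, relaxed molecules of the two sides at PBE0-D3(BJ)/def2-SVP//B3LYP-D3(BJ)/def2-SVP in the gas phase that comes to -38.6 kcal/mol. The remaining one returns a reaction energy in electronic energy between the separate, relaxed molecules of the two sides at ωB97X-D/def2-TZVP//B3LYP-D3(BJ)/def2-SVP in the gas phase that comes to -30.4 kcal/mol.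

That leaves the shifts of the barrier. Taking the levels in the same order, going from B3LYP-D3(BJ)/def2-SVP to PBE0-D3(BJ)/def2-SVP//B3LYP-D3(BJ)/def2-SVP, in electronic energy in the gas phase, moves the barrier, counted from the separated molecules, by 1.0 kcal/mol, which counts as about the same. For the remaining level, going from B3LYP-D3(BJ)/def2-SVP to ωB97X-D/def2-TZVP//B3LYP-D3(BJ)/def2-SVP, in electronic energy in the gas phase, raises the barrier, counted from the separated molecules, by 7.9 kcal/mol.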